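What the forecaster could see was the pair of structures and the bonds that change, along with the level, the medium and the question put. What it could not see was any number of the calculation.

The reaction as drawn is `CC[C:2]#[N+:4][CH2-:6].CO[C:7](C)=[CH2:8]>>CC[C:2]1=[N:4][CH2:6][C@@:7](C)(OC)[CH2:8]1`. The step drawn here, read from left to right, is a 1,3-dipolar cycloaddition of a nitrile ylide to an alkene. Partner A is `[CH2-:6][N+:4]#[C:2]CC`, which bears C2, N4 and C6, and partner B is `[CH2:8]=[C:7](C)OC`, which bears C7 and C8.

Which atoms are involved? In partner A, N4 stands between C2 and C6. C2 carries an ethyl group, C6 is a methylene end with the formal negative charge, and N4 has the formal positive one. In partner B, C7 carries a methyl and a methoxy group, and C8 is a bare methylene joined to C7 by the double bond. C2-C8 and C6-C7 are the two bonds that form. The drawn product holds a five-membered ring. In that product C2 and N4 are joined by a double bond, C7-C8 has dropped to a single bond, and C7 still carries its methyl and methoxy groups.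

How high should the barrier be? The forecaster reasoned that partner A would want to donate electrons and that partner B would want to donate too. It thought the frontier-orbital gap would be large and that the match would be weak. It expected the bending of linear partner A to add to the price. Both costs should show in the barrier.

How long should the forming bonds be at the saddle point? The forecaster argued that the methoxy group should give C7 the larger coefficient in the empty orbital. That would pair C7 naturally with C6. It reasoned that the methyl and methoxy groups on C7 would make bonding there costly. The forecaster expected that C2-C8 would be the shorter of the two forming bonds and that C6-C7 would stay rather long.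

Where should the saddle point sit along the path? The forecaster reasoned that the step would release energy. It expected the new bonds to be still long there and partner A to be only partly bent. It concluded that the transition state should be early.

So to the climb itself. Unless something else is named, barriers are counted from the complex of the two partners and given in electronic energy, in the gas phase, at M06-2X/def2-TZVP//B3LYP-D3(BJ)/def2-SVP. Across the levels tried, the barrier in electronic energy above the complex of the two partners in the gas phase, always with the saddle point and the minima on both sides as optimised at B3LYP-D3(BJ)/def2-SVP, comes to 17.3 kcal/mol at B3LYP-D3(BJ)/def2-SVP, 17.4 kcal/mol at B3LYP/6-31G(d), 16.1 kcal/mol at B3LYP-D3(BJ)/6-31G(d), 19.3 kcal/mol at ωB97X-D/def2-SVP and 18.2 kcal/mol at M06-2X/def2-TZVP. The blind forecast of 13.0 kcal/mol for the barrier in electronic energy above the complex of the two partners at M06-2X/def2-TZVP//B3LYP-D3(BJ)/def2-SVP in the gas phase proved 5.2 kcal/mol too low.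

What do the two partners pay to reach the saddle point? The electronic distortion energy of partner B at B3LYP-D3(BJ)/def2-SVP in the gas phase, 7.1 kcal/mol, is smaller than that of partner A, 14.3 kcal/mol. Set against that stands an electronic interaction energy of -10.8 kcal/mol between the two distorted partners at the transition state at B3LYP-D3(BJ)/def2-SVP in the gas phase.

Which orbitals do the partners bring? Partner A brings the HOMO of partner A at -5.3 eV at B3LYP-D3(BJ)/def2-SVP and the LUMO of partner A at -0.1 eV at B3LYP-D3(BJ)/def2-SVP. Partner B brings the HOMO of partner B at -6.1 eV at B3LYP-D3(BJ)/def2-SVP and the LUMO of partner B at 1.0 eV at B3LYP-D3(BJ)/def2-SVP. Between them lie a gap of 6.3 eV from the HOMO of partner A to the LUMO of partner B at B3LYP-D3(BJ)/def2-SVP and a gap of 6.1 eV from the HOMO of partner B to the LUMO of partner A at B3LYP-D3(BJ)/def2-SVP.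

What does a continuum medium do to the climb? At B3LYP-D3(BJ)/def2-SVP, in electronic energy, the SMD (solvation model based on density) continuum model of toluene in place of the gas phase raises the barrier, counted from the separated molecules, by 1.5 kcal/mol. For the other solvent, at B3LYP-D3(BJ)/def2-SVP, in electronic energy, the SMD (solvation model based on density) continuum model of acetonitrile in place of the gas phase raises the barrier, counted from the separated molecules, by 2.2 kcal/mol.

And the far end of the path? The step comes out with a -64.8 kcal/mol reaction energy at M06-2X/def2-TZVP//B3LYP-D3(BJ)/def2-SVP in the gas phase, in electronic energy, between the minima at the two ends of the path.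

Now the geometry of the saddle point, one forming bond at a time. The optimised structure has C2-C8 at 2.39 Å at the transition state. The forecast of 2.25 Å for C2-C8 proved 0.14 Å too short, which counts as a hit. The second forming bond appears in the same structure with C6-C7 at 2.45 Å. The forecast of 2.45 Å for C6-C7 proved exactly right, which counts as a hit. The path ends with C2-C8 at 1.52 Å at the product end of the path and C6-C7 at 1.56 Å.

Where has the charge gone by the saddle point? The bond orders are of Wiberg's kind, in the IAO basis and the charges are IAO charges, at B3LYP-D3(BJ)/def2-SVP. Between the partners, partner A has given up 0.07 e of charge at the transition state, and partner B has taken up 0.07 e of charge at the transition state. On a single atom of the new ring, the calculation sets a charge of -0.07 e on C2 at the reactant end of the path beside a charge of 0.06 e on C2 at the transition state.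

How far have the bonds come at that point? The forming pair stands at a C2-C8 bond order of 0.26 and a C6-C7 bond order of 0.25. Beside them stand a C8-C7 bond order of 1.57 and a C6-N4 bond order of 1.39. The two forming bonds have made 26% of their change in bond order on average. The blind forecast that the transition state would be early holds: this is an early transition state.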